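The two reactants are `[H]/[C-:9]=[O+:1]\[H]` and `CNC(O)[CH2:4]C`. In the one that holds C9, this carbon carries a single hydrogen and a formal negative charge, and it is drawn with a double bond to O1, which bears a hydrogen of its own and a formal positive charge. In the one that holds C4, this atom is a saturated carbon bonded to H4, a methyl group and a neighbouring carbon, and that neighbour carries a hydroxyl group and a methylamino group. The product is `CNC(O)[CH:4](C)[CH2:9][OH:1]`. Here C9 sits between C4 and O1, it has taken up H4, and both formal charges are gone. Reading the two sides against each other gives the list of changes. The bond C4-H4 breaks. The bond C9-H4 forms, and the bond C4-C9 forms as well. The bond C9-O1 drops to a single bond. The net result is that C9 is placed into what was the link between C4 and its hydrogen. At the saddle point C4, H4 and C9 make up a three-membered ring, while O1 stands outside that ring, attached to C9.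

Several things are left open by the drawings. Do the bond changes run in one stage or in several? Where along the way does the transition state lie? How high is the barrier? How far apart are C9 and the two atoms it has to reach at different places on the path, and what is left of the old bond there?

Two conventions are needed for the answers: bond orders are Wiberg bond orders in the IAO basis, and the level is B3LYP-D3(BJ)/def2-SVP in the gas phase and the energies are given in electronic energy, unless something else is named; a barrier is counted from the complex of the two partners. On the question of stages, along the path the bonds change in one stage.

The path is now followed from the reactant end. The things to look at near that end are the distance from C9 to H4, the distance from C9 to C4, and the state of the bond that C4 still holds to its hydrogen. In the calculation, at 26% of the stretch of the path in which the bonds change the electronic energy at B3LYP-D3(BJ)/def2-SVP in the gas phase is 11.6 kcal/mol above the complex of the two partners, with C9-H4 at 1.67 Å (bond order 0.14), C4-C9 at 2.64 Å (0.11), C4-H4 at 1.11 Å (0.81).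

The next matter is the location of the top of the profile. According to the computed path, the transition state comes at 58% of the stretch of the path in which the bonds change, and judged by how far the bond changes have come, the transition state is central. For the height of that top the calculation gives a 20.0 kcal/mol barrier in electronic energy above the complex of the two partners at B3LYP-D3(BJ)/def2-SVP in the gas phase. A second level, applied to the same geometries, yields a 25.6 kcal/mol barrier in electronic energy above the complex of the two partners at ωB97M-V/def2-TZVP//B3LYP-D3(BJ)/def2-SVP in the gas phase.

Beyond the saddle point the same three contacts are inspected once again, now on the product side, where the question is what remains between C4 and H4 and how close C9 has come to its two new neighbours. There, at 76% of the stretch of the path in which the bonds change the electronic energy at B3LYP-D3(BJ)/def2-SVP in the gas phase is 3.0 kcal/mol above the complex of the two partners, with C9-H4 at 1.10 Å (bond order 0.90), C4-C9 at 2.25 Å (0.72), C4-H4 at 1.91 Å (0.04).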